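The reactant `CCC[CH2:4][CH2:9][S@:6](C)=[O:3]` is a sulfoxide. Its sulfur atom S6 carries a methyl group, the oxygen O3 and the carbon chain, which is attached through the methylene carbon C9. The neighbouring carbon along that chain, C4, bears H4 and a propyl group. S6 is drawn as a stereocentre. The reaction as drawn links these atoms: `CCC[CH2:4][CH2:9][S@:6](C)=[O:3]>>CCC[CH:4]=[CH2:9].C[S:6][OH:3]`. As drawn, from left to right, this step is a sulfoxide syn elimination. Comparing the two sides, H4 leaves C4 and ends up on O3: the H4-O3 bond forms and the H4-C4 bond breaks. The C9-S6 bond breaks in the same step, S6-O3 drops to a single bond, and C4-C9 rises to a double bond. One product is the alkene `[CH2:9]=[CH:4]CCC`, with C9 as its methylene end; the other is `C[S:6][OH:3]`, in which S6 keeps its methyl group and O3 now carries the former H4.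

The structures leave several questions open. How high does the saddle point of this step lie? From which point is that height counted? How far does the number move when the method changes, and when a surrounding medium is added? Where does the step end in energy?

For what follows, barriers are counted from the reactant at its lowest located minimum; unless something else is named they are given in electronic energy, in the gas phase, at ωB97M-V/def2-TZVP//B3LYP-D3(BJ)/def2-SVP. The calculation finds a barrier of 36.1 kcal/mol in electronic energy above the reactant at its lowest located minimum at ωB97M-V/def2-TZVP//B3LYP-D3(BJ)/def2-SVP in the gas phase for this saddle point. The minimum at the reactant end of the path is a starting point of its own, and counted from there the step has a barrier of 35.9 kcal/mol in electronic energy above the minimum at the reactant end of the path at ωB97M-V/def2-TZVP//B3LYP-D3(BJ)/def2-SVP in the gas phase.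

Next comes the method applied to one fixed set of structures. With the saddle point and the minima on both sides kept as optimised at B3LYP-D3(BJ)/def2-SVP, the barrier in electronic energy above the reactant at its lowest located minimum in the gas phase comes to 25.3 kcal/mol at B3LYP-D3(BJ)/def2-SVP, 30.3 kcal/mol at M06-2X/6-311+G(d,p), 34.9 kcal/mol at M06-2X/def2-TZVP, 36.3 kcal/mol at ωB97X-D/def2-TZVP and 36.1 kcal/mol at ωB97M-V/def2-TZVP. Taken one at a time, the shifts run as follows. Going from B3LYP-D3(BJ)/def2-SVP to M06-2X/6-311+G(d,p)//B3LYP-D3(BJ)/def2-SVP, in electronic energy in the gas phase, raises the barrier, counted from the reactant at its lowest located minimum, by 5.0 kcal/mol, and going from B3LYP-D3(BJ)/def2-SVP to M06-2X/def2-TZVP//B3LYP-D3(BJ)/def2-SVP, in electronic energy in the gas phase, raises the barrier, counted from the reactant at its lowest located minimum, by 9.6 kcal/mol. Likewise, going from B3LYP-D3(BJ)/def2-SVP to ωB97X-D/def2-TZVP//B3LYP-D3(BJ)/def2-SVP, in electronic energy in the gas phase, raises the barrier, counted from the reactant at its lowest located minimum, by 11.0 kcal/mol.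

A surrounding continuum is the final change to the setting. Going from the gas phase to a conductor-like polarizable continuum model of toluene at B3LYP-D3(BJ)/def2-SVP, in electronic energy, raises the barrier, counted from the reactant at its lowest located minimum, by 1.7 kcal/mol, and going from the gas phase to the SMD (solvation model based on density) continuum model of toluene at B3LYP-D3(BJ)/def2-SVP, in electronic energy, moves the barrier, counted from the reactant at its lowest located minimum, by 0.8 kcal/mol, which counts as about the same. For the second medium, going from the gas phase to a conductor-like polarizable continuum model of acetonitrile at B3LYP-D3(BJ)/def2-SVP, in electronic energy, raises the barrier, counted from the reactant at its lowest located minimum, by 3.2 kcal/mol, and going from the gas phase to the SMD (solvation model based on density) continuum model of acetonitrile at B3LYP-D3(BJ)/def2-SVP, in electronic energy, raises the barrier, counted from the reactant at its lowest located minimum, by 2.2 kcal/mol.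

What remains is the far end of the path. The path ends with a 1.1 kcal/mol reaction energy in electronic energy between the minima at the two ends of the path at B3LYP-D3(BJ)/def2-SVP in the gas phase. The step has an 11.2 kcal/mol reaction energy in electronic energy between the minima at the two ends of the path at ωB97M-V/def2-TZVP//B3LYP-D3(BJ)/def2-SVP in the gas phase.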